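The forecaster's first thought went to this drawing: `C[C@@H:9]1[N:6]=[N:2][CH2:5][CH:4]=[C:1]1Oc1ccccc1>>C/[CH:9]=[C:1](\Oc1ccccc1)[CH:4]=[CH2:5].[N:6]#[N:2]`.

The step drawn here, read from left to right, is a retro-Diels-Alder loss of dinitrogen from a 3,6-dihydropyridazine to a diene.

I read the structure before anything else. The reactant has a six-membered ring holding a nitrogen-nitrogen double bond. I walk round it: C9 is bonded to N6, N6 to N2, N2 to C5, C5 to C4, C4 to C1, and C1 closes back to C9. C9 bears a methyl group. C1 bears the phenoxy group. C5 is a methylene. The ring double bond lies between C1 and C4.

Now the changes, as the drawing demands them. C9-N6 breaks. C5-N2 breaks. C9-C1 rises to a double bond. C4-C5 rises to a double bond. C1-C4 drops to a single bond. N2-N6 leaves as the triple bond of dinitrogen. The four carbons remain as a diene, and it keeps the methyl and phenoxy groups. I commit to that map and go on.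

Next I follow the forecaster's reasoning. The forecaster expected an enormous driving force from the new triple bond and the conjugated diene. It concluded that the transition state should therefore resemble the reactant and be early. Both breaking bonds should be stretched well beyond a normal single bond, but they should remain far from separated.

Then I compare the two ends of the ring. The forecaster judged the two breaking bonds to be unequal. It reasoned that partial positive or radical character at C9 would be stabilized by the methyl group and by delocalization toward C1, but the latter is mistaken: C1 is the middle carbon of the allyl unit, and such character spreads onto C4 instead. C5 would have only its allylic position to help it, the forecaster argued, also mistakenly, since the allyl unit from C5 ends on C1, where the phenoxy donor helps too. The forecaster concluded that C9-N6 would be the longer of the two at the transition state.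

The barrier comes last in this line of thought. The forecaster judged that the ring would lose its nitrogen by a comparatively easy thermal process. It reasoned that the phenoxy and methyl groups would lower the barrier further by stabilizing the developing diene and the partial charge at C9.

Now I leave the forecast and go to the calculation. How high is the climb? I fix the convention for energies: barriers are counted from the minimum at the reactant end of the path; unless something else is named they are given in free energy (harmonic, 1 M), in the gas phase, at ωB97M-V/def2-TZVP//B3LYP-D3(BJ)/def2-SVP. For this ring, the calculation gives a barrier of 9.1 kcal/mol in free energy (harmonic, 1 M) above the minimum at the reactant end of the path at ωB97M-V/def2-TZVP//B3LYP-D3(BJ)/def2-SVP in the gas phase. The blind forecast of 26.0 kcal/mol for the barrier in free energy (harmonic, 1 M) above the minimum at the reactant end of the path at ωB97M-V/def2-TZVP//B3LYP-D3(BJ)/def2-SVP in the gas phase lies 16.9 kcal/mol over the calculated value.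

The whole step then comes out with a reaction energy of -47.8 kcal/mol in free energy (harmonic, 1 M) between the minima at the two ends of the path at ωB97M-V/def2-TZVP//B3LYP-D3(BJ)/def2-SVP in the gas phase.

Now I go to the geometry, one breaking bond at a time. I start at the methyl-bearing carbon, where the path opens with a C9-N6 distance of 1.52 Å at the reactant end of the path. Next comes a C9-N6 distance of 1.87 Å at the transition state. Concerning this distance, the forecast of 2.25 Å for C9-N6 is 0.38 Å longer than the calculated value.

I move to the methylene end of the ring. The path opens there with a C5-N2 distance of 1.51 Å at the reactant end of the path. Next comes a C5-N2 distance of 1.78 Å at the transition state. The forecast of 2.05 Å for C5-N2 is 0.27 Å longer than the calculated value. Setting the two distances side by side, C5-N2 at the transition state, 1.78 Å, is shorter than C9-N6, 1.87 Å.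

Distances alone leave the electrons out, so I turn to bond orders. I need the scale for them: charges are IAO charges and bond orders are Wiberg bond orders in the IAO basis, at B3LYP-D3(BJ)/def2-SVP. The two breaking bonds carry a bond order of 0.57 for C9-N6 at the transition state and a bond order of 0.63 for C5-N2. The carbon chain shows a bond order of 1.22 for C9-C1, a bond order of 1.26 for C4-C5 and a bond order of 1.53 for C1-C4. The departing nitrogen pair has a bond order of 2.33 for N2-N6.

What does the path look like as a whole? Along the path the bonds change in one stage. The two breaking bonds show a synchronicity of 0.93 at the transition state. Taking each in turn, C9-N6 has covered 39% of the way to its product bond order at the transition state. For the other one, C5-N2 has covered 34% of the way to its product bond order. On average the two breaking bonds stand at 36% of their change in bond order. The blind forecast that the transition state would be early holds: this is an early transition state.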